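Which bonds have to be made and broken in `C[CH:6](C)[CH:7](N)[C:1](N)=O>>C[C:6](C)=[CH:7]N.N[CH:1]=O`? A carbon-hydrogen bond forms, a carbon-carbon bond breaks, a carbon-hydrogen bond breaks and a carbon-carbon single bond becomes a double bond: this step and the other members of its class, steps that start from one molecule, taken from two public data sets and computed anew, share this pattern of bonds. The sorting looks at the changing bonds and at which of them share an atom, at nothing beyond in the molecule; the members hold up to 10 non-hydrogen atoms. C1-H6 has to be made, and C6-H6 and C7-C1 have to be broken. The reactant is a single open-chain molecule of eight non-hydrogen atoms, an amide with its carbonyl carbon at C1. C1 bears a doubly bonded oxygen and an amino group, and its third bond runs to C7. C7 bears a second amino group, one hydrogen and C6. C6 bears two methyl groups and H6. Every other bond drawn in the reactant is single, and the formal charge is zero on every atom of all three species. The four reacting atoms are C1, C7, C6 and H6, linked in that order as an open chain in the reactant; at the saddle point they form a ring of four atoms. Loss of C7-C1 divides the skeleton into two parts: a four-carbon part holding C6 and C7, and an amide part holding C1. The step gives two molecules. In one of them, C7-C6 rises to a double bond, with two methyl groups on C6 and the amino group and one hydrogen on C7. The other is formamide, in which C1 bears the former H6, the oxygen and the amino group. The two barriers told here count from the minimum at the reactant end of the path; in this class one molecule passes through the saddle point; all at B3LYP-D3(BJ)/def2-SVP, geometries and harmonic frequencies too, as an ideal gas at 298.15 K and 1 atm. From electronic to Gibbs free energy a barrier adds three changes: zero-point energy, thermal enthalpy, and entropy times minus the temperature. This step's barrier: 89.5 kcal/mol in electronic energy, 86.8 kcal/mol in free energy; the correction is -2.7 kcal/mol. In the 270 steps counted for this class the median correction is -3.1 kcal/mol, four in five from -6.1 kcal/mol to -2.0 kcal/mol; this step's correction lies inside that range. For a further step of the class: its electronic barrier less 3.1 kcal/mol, margin 3.0 kcal/mol: enough in at least four of five counted steps. 89.5 kcal/mol less 3.1 kcal/mol leaves 86.4 kcal/mol; computed: 86.8 kcal/mol; the gap, 0.4 kcal/mol, lies inside the margin.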